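We begin at the reactant end of the path, with two separate molecules and all their bonds as drawn. Here is the step in full, with labels on the reacting atoms: `CN(C)C(=O)[CH:5]=[N+:3]=[N-:4].c1cc(C[C:8]#[CH:7])co1>>CN(C)C(=O)[C@@H:5]1[N:3]=[N:4][CH:7]=[C:8]1Cc1ccoc1`. The step drawn here, read from left to right, is a 1,3-dipolar cycloaddition of a diazo compound to an alkyne.

Take the left-hand molecule with me. C5 carries one hydrogen and the dimethylamide group, and it is joined to N3, which is joined in turn to the end nitrogen N4. N3 bears the formal positive charge, N4 the formal negative one. Now the partner. C7 is the alkyne carbon with the hydrogen, and C8 is the alkyne carbon with the methylene group. You can follow that methylene group to a ring of five atoms with one oxygen in it, and this ring is drawn alike on both sides of the arrow. Now compare the two sides yourself. C5-C8 forms and N4-C7 forms, so a ring closes through C5, N3, N4, C7 and C8. C5-N3 drops to a single bond. C8-C7 goes from triple to double in the drawing.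

Two conventions, and then we walk. Unless something else is named, an energy here is an electronic energy at B3LYP-D3(BJ)/def2-SVP in the gas phase and a barrier is counted from the complex of the two partners. Also, by bond order is meant the Wiberg bond order in the IAO basis.

Put your finger on the atom pairs C5 and C8, and N4 and C7, the ends of the two new bonds. 2% into the stretch of the path in which the bonds change, the electronic energy at B3LYP-D3(BJ)/def2-SVP in the gas phase stands at 11.2 kcal/mol above the complex of the two partners; C5-C8 is 2.58 Å long (bond order 0.06), N4-C7 is 2.57 Å long (0.06).

Where does the transition state lie? The transition state is reached at 32% of the stretch of the path in which the bonds change. And how high is that barrier? The calculation gives a barrier of 20.1 kcal/mol above the complex of the two partners, in electronic energy at B3LYP-D3(BJ)/def2-SVP in the gas phase. Beside it stands a barrier of 23.0 kcal/mol above the complex of the two partners, in electronic energy at ωB97M-V/def2-TZVP//B3LYP-D3(BJ)/def2-SVP in the gas phase. How far have the two forming bonds come at that transition state? The two forming bonds have made 28% of their change in bond order at the transition state, on average: by that measure (under 40% early, over 60% late) it is early; where it lies on the way, in per cent of the stretch, is another measure.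

Look at that structure once more. There the reacting atoms form a ring of five atoms, and the carbonyl group on C5 is s-trans: its oxygen lies on the side of its bond to C5 away from the double bond C5-N3. The path has a single stage.

Now keep going along the path, with your eye on C5-C8 and N4-C7. 49% into the stretch of the path in which the bonds change, the electronic energy at B3LYP-D3(BJ)/def2-SVP in the gas phase stands at 14.9 kcal/mol above the complex of the two partners; C5-C8 is 2.03 Å long (bond order 0.57), N4-C7 is 2.11 Å long (0.52). The point at 49% of that stretch is not the path's end: its energy stands 59.1 kcal/mol above the minimum at the product end of the path. The calculation finds a -44.2 kcal/mol reaction energy between the minima at the two ends of the path, in electronic energy at B3LYP-D3(BJ)/def2-SVP in the gas phase.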